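`C[CH:8]=[N+:7]=[N-:9].N#C[C:4]1=[CH:6]CCC1`

Let us begin with the ring of five atoms in which the bonds change. Three of them, C8, N7 and N9, come from `C[CH:8]=[N+:7]=[N-:9]`, and the other two, C4 and C6, come from `N#C[C:4]1=[CH:6]CCC1`. On the board we draw them as one closed loop and go round it. C8 carries a methyl group and one hydrogen. C4 carries the cyano group, and C6 carries one hydrogen. The second molecule is a five-membered carbon ring with one double bond in it, and the cyano group stands on one end of that double bond.

Now we write down what has to happen. Two bonds form, C8-C6 and N9-C4. C8-N7 drops to a single bond, and C6-C4 drops to a single bond. N7-N9 is drawn as a double bond on both sides of the arrow. The product is `C[C@@H:8]1[N:7]=[N:9][C@@:4]2(C#N)CCC[C@@H:6]12`, in which the new ring of five shares the C4-C6 edge with the carbon ring.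

That leaves us with open questions. Where along the path does the transition state lie? How high is it? Is there a stop on the way? Do C8-C6 and N9-C4 change together or one after the other?

We need two conventions on the board before we walk the path. By bond order is meant the Wiberg bond order in the IAO basis, by charge the IAO charge. The level is B3LYP-D3(BJ)/def2-SVP in the gas phase and the energies are given in electronic energy, unless something else is named; a barrier is counted from the complex of the two partners.

We put a finger at the reactant end of the stretch and look at the two distances that matter to us, C8-C6 and N9-C4, and at the energy. In the calculation, at 1% of the stretch of the path in which the bonds change the electronic energy at B3LYP-D3(BJ)/def2-SVP in the gas phase is 5.6 kcal/mol above the complex of the two partners, with C8-C6 at 2.63 Å (bond order 0.07), N9-C4 at 2.73 Å (0.04).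

Next we move the finger to the top of the profile and mark its place on the stretch. The transition state lies at 34% of the stretch of the path in which the bonds change, and judged by how far the bond changes have come, the transition state is early. For the height of this saddle point the calculation has a 13.1 kcal/mol barrier in electronic energy above the complex of the two partners at B3LYP-D3(BJ)/def2-SVP in the gas phase. Next to it comes a 15.0 kcal/mol barrier in electronic energy above the complex of the two partners at ωB97M-V/def2-TZVP//B3LYP-D3(BJ)/def2-SVP in the gas phase.

Does anything sit between the two ends, an intermediate where the walk pauses? On the computed profile, the path has a single stage.

Now we take the two new bonds one at a time and mark on the board where each passes the midpoint of its change. C8-C6 reaches half of its change at 41% of the stretch of the path in which the bonds change, and N9-C4 reaches half of its change at 58% of that stretch.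

Then we slide the finger to the product end of the stretch and read the same two distances and the energy once again. Along the computed path, at 99% of the stretch of the path in which the bonds change the electronic energy at B3LYP-D3(BJ)/def2-SVP in the gas phase is 22.0 kcal/mol below the complex of the two partners, with C8-C6 at 1.56 Å (bond order 0.96), N9-C4 at 1.67 Å (0.83).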